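`c1(C#N)cccc(c1)NC(n1[cH:4][c:12]([c:10]([n:6]1)-[c:11]1[cH:2]ccc(n1)C)-[c:7]1[c:5]2c(nc[cH:8]1)ccc[cH:3]2)=S`

A: Three ring systems meet here: a central five-membered ring with two adjacent nitrogens, a quinoline joined to it through C12-C7, and a methylpyridine joined through C11-C10 on the neighbouring carbon. The ring nitrogen beside N6 carries a thiocarbonyl arm that leads through an amino link to a cyanophenyl ring.

`c1(C#N)cccc(c1)NC(n1[cH:4][c:12]([c:10]([n:6]1)-[c:11]1[cH:2]ccc(n1)C)-[c:7]1[c:5]2c(nc[cH:8]1)ccc[cH:3]2)=S`

B: What moves?

A: C12-C7 is the moving part. The motion is the passage of two joined aromatic rings through one plane.

B: What surrounds that bond?

A: Around C12-C7, C10 bears an aryl ring, C4 bears a hydrogen, C5 belongs to a fused ring and C8 bears a hydrogen.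

B: Where do the figures come from?

A: The origin of both energies and geometries is a neural network potential named OrbMol v2.

B: The forecaster read each side of the bond as crowded, with only H8 on C8, the peri hydrogen H3 reaching out beside C5, only H4 on C4 and the methylpyridine on C10. The forecaster took the flat form that paired small with large as the cheaper of the two, for it set H4 against H3 and left the pyridine facing only H8. The start was pictured with the quinoline well out of the plane of the central ring yet not all the way upright, as the five-membered ring splayed its substituents outward and some conjugation survived. On the way to the flat form, both contacts were thought to tighten together, with the hydrogen pair costing about what a naphthyl biaryl pays. The pyridine was judged to add to that bill, though it could turn face-on toward H8 while the angles at C12 and C7 opened. The thiocarbonyl arm was left as a spectator, and the forecaster settled on a moderate barrier.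

A: At the saddle point C10 faces C8 and C4 faces C5. At the saddle point the angle between the two ring planes comes to 0°; it is about 65° before the turn and about 70° after the turn. The guess of 60° for the twist at the start was about 5° too narrow. The torsion C10-C12-C7-C5 measures 180° at the transition state. Where C10 passes C8, C11···H8 closes to 2.26 Å at the transition state. On the edge where C4 faces C5, the closest contact at the transition state is H4···H3 at 1.75 Å. Before the turn the angle C12-C7-C5 is 121°, at the transition state 126°, after the turn 121°. C12-C7 keeps the value 1.48 Å from start to end.

B: What was the source fitted to?

A: The potential approximates ωB97M-V in def2-TZVPD. A turn about C11-C10 comes with the motion.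

B: What does the turn cost?

A: The zero is the starting form, in gas-phase electronic energy, if nothing else is said. The turn passes through a saddle point 12.4 kcal/mol above the start in electronic energy. The barrier comes from a single starting conformer. The guess for the barrier in electronic energy, 13.5 kcal/mol, turned out 1.1 kcal/mol too high. The turn also carries a free energy barrier of 12.7 kcal/mol at 298 K (Grimme's treatment of low modes). The end lies 1.9 kcal/mol above the start in electronic energy. The free energy of the step at 298 K comes to 1.0 kcal/mol. The end form faces a barrier of 10.5 kcal/mol in electronic energy for the way back.

B: What about the other passage?

A: Only this passage was computed, not the one that brings C10 past C5.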